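`COC(=O)[CH:5]=[N+:8]=[N-:7].Fc1cc(F)cc(C[C:3]#[CH:9])c1`

The ring of reacting atoms at the saddle point has five members, C5, N8, N7, C9 and C3, and they stand labelled in `COC(=O)[CH:5]=[N+:8]=[N-:7].Fc1cc(F)cc(C[C:3]#[CH:9])c1>>COC(=O)[C@H:5]1[N:8]=[N:7][CH:9]=[C:3]1Cc1cc(F)cc(F)c1`.

The step drawn here, read from left to right, is a 1,3-dipolar cycloaddition of a diazo compound to an alkyne.

What do the structures say about this ring? In the diazo compound, C5 carries the ester group and a hydrogen and is bonded to N8, with N7 at the end of the chain. In the alkyne, C3 carries the methylene link to the ring with two fluorines, and C9 carries a hydrogen. Two bonds form, C5-C3 and N7-C9. C5-N8 drops to a single bond, and C3-C9 drops to a double bond.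

How high is the barrier to this step, and how far does the number shift from one level to another? The saddle point and the minima on both sides were optimised at B3LYP-D3(BJ)/def2-SVP. Every other level here is a single point on those structures. Here the level is B3LYP-D3(BJ)/def2-SVP in the gas phase, energies are told in electronic energy and a barrier is measured from the separated molecules, save where something else is named. The calculation gives a 12.9 kcal/mol barrier at B3LYP-D3(BJ)/def2-SVP in the gas phase, in electronic energy, above the separated molecules. For the step as a whole it gives a reaction energy of -48.5 kcal/mol at B3LYP-D3(BJ)/def2-SVP in the gas phase, in electronic energy, between the separate, relaxed molecules of the two sides.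

With the basis set kept, what does B3LYP/def2-SVP give? The saddle point now stands at a 24.6 kcal/mol barrier at B3LYP/def2-SVP//B3LYP-D3(BJ)/def2-SVP in the gas phase, in electronic energy, above the separated molecules. Between the two sides lies a reaction energy of -37.4 kcal/mol at B3LYP/def2-SVP//B3LYP-D3(BJ)/def2-SVP in the gas phase, in electronic energy, between the separate, relaxed molecules of the two sides. Going from B3LYP-D3(BJ)/def2-SVP to B3LYP/def2-SVP//B3LYP-D3(BJ)/def2-SVP, in electronic energy in the gas phase, raises the barrier, counted from the separated molecules, by 11.7 kcal/mol.

Next comes another functional on that basis set: what does ωB97X-D/def2-SVP give? Here the step has a 16.6 kcal/mol barrier at ωB97X-D/def2-SVP//B3LYP-D3(BJ)/def2-SVP in the gas phase, in electronic energy, above the separated molecules. The two sides are separated by a reaction energy of -54.3 kcal/mol at ωB97X-D/def2-SVP//B3LYP-D3(BJ)/def2-SVP in the gas phase, in electronic energy, between the separate, relaxed molecules of the two sides. Going from B3LYP-D3(BJ)/def2-SVP to ωB97X-D/def2-SVP//B3LYP-D3(BJ)/def2-SVP, in electronic energy in the gas phase, raises the barrier, counted from the separated molecules, by 3.7 kcal/mol.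

What happens when that functional gets another basis set, at ωB97X-D/6-311+G(d,p)? On those geometries the step shows an 18.6 kcal/mol barrier at ωB97X-D/6-311+G(d,p)//B3LYP-D3(BJ)/def2-SVP in the gas phase, in electronic energy, above the separated molecules. For the whole step there is a reaction energy of -50.5 kcal/mol at ωB97X-D/6-311+G(d,p)//B3LYP-D3(BJ)/def2-SVP in the gas phase, in electronic energy, between the separate, relaxed molecules of the two sides. Going from B3LYP-D3(BJ)/def2-SVP to ωB97X-D/6-311+G(d,p)//B3LYP-D3(BJ)/def2-SVP, in electronic energy in the gas phase, raises the barrier, counted from the separated molecules, by 5.7 kcal/mol.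

And ωB97M-V/def2-TZVP? The same structures now carry an 18.6 kcal/mol barrier at ωB97M-V/def2-TZVP//B3LYP-D3(BJ)/def2-SVP in the gas phase, in electronic energy, above the separated molecules. Between the two sides stands a reaction energy of -49.3 kcal/mol at ωB97M-V/def2-TZVP//B3LYP-D3(BJ)/def2-SVP in the gas phase, in electronic energy, between the separate, relaxed molecules of the two sides. Going from B3LYP-D3(BJ)/def2-SVP to ωB97M-V/def2-TZVP//B3LYP-D3(BJ)/def2-SVP, in electronic energy in the gas phase, raises the barrier, counted from the separated molecules, by 5.7 kcal/mol.

One level remains, M06-2X/6-31G(d): what does it give? The saddle point lies at a 16.0 kcal/mol barrier at M06-2X/6-31G(d)//B3LYP-D3(BJ)/def2-SVP in the gas phase, in electronic energy, above the separated molecules. The step as a whole comes out with a reaction energy of -52.4 kcal/mol at M06-2X/6-31G(d)//B3LYP-D3(BJ)/def2-SVP in the gas phase, in electronic energy, between the separate, relaxed molecules of the two sides. Going from B3LYP-D3(BJ)/def2-SVP to M06-2X/6-31G(d)//B3LYP-D3(BJ)/def2-SVP, in electronic energy in the gas phase, raises the barrier, counted from the separated molecules, by 3.1 kcal/mol.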